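First look at the drawing: `F[C@@H:7]([CH:5]=[CH2:6])[CH2:4][C:3](F)=[CH2:1]>>F/[CH:7]=[CH:5]/[CH2:6][CH2:1][C:3](F)=[CH2:4]`. The forecaster pictured C1, C3, C4, C7, C5 and C6 as one closed array of six carbons with six electrons moving around it. The step drawn here, read from left to right, is a Cope rearrangement.

In the reactant C7 carries one fluorine and a vinyl group made of C5 and C6. C4 is a methylene that links C7 to C3, and C3 carries the other fluorine and the methylene end C1. As drawn, C6-C1 forms and C7-C4 breaks. C5-C7 rises to a double bond and so does C4-C3; C6-C5 drops to a single bond and so does C3-C1. In the product C6 and C1 are two methylene carbons joined in a chain, and C3 keeps its fluorine on a double bond, now to C4.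

The forecaster assumed that the two allyl halves would lie eclipsed over one another in the boat shape of the ring. It reasoned that this eclipsing would push the barrier up against the chair version of the same step. The fluorine on C3 should lend the allyl-like halves some help and should take a little off the barrier. The barrier was thought to come from these two effects weighed against each other. The fluorine on C7 should favour partial positive or radical character at that carbon as its bond loosens. The forecaster concluded that C7-C4 would therefore be stretched further than C6-C1 at the transition state. Trading an allylic fluoride for a vinyl fluoride and a monosubstituted alkene for a disubstituted one should release a little energy. The forecaster judged that this would pull the transition state only slightly toward the reactant, and that the transition state would be central.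

Now for the calculation. Here the level is ωB97M-V/def2-TZVP//B3LYP-D3(BJ)/def2-SVP in the gas phase, energies are told in electronic energy and a barrier is measured from the reactant at its lowest located minimum, save where something else is named. The path computed for this step runs through the boat saddle point, though the chair is lower in energy. The climb comes out as a barrier of 46.3 kcal/mol at ωB97M-V/def2-TZVP//B3LYP-D3(BJ)/def2-SVP in the gas phase, in electronic energy, above the reactant at its lowest located minimum. The blind forecast of 40.0 kcal/mol for the barrier in electronic energy above the reactant at its lowest located minimum at ωB97M-V/def2-TZVP//B3LYP-D3(BJ)/def2-SVP in the gas phase proved 6.3 kcal/mol too low.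

The saddle point has a single imaginary frequency of 527i cm-1, and the path runs in one stage. C6-C1 makes up 51% of the stretching of the two forming and breaking bonds in the imaginary mode, and C7-C4 makes up 49% of the stretching of the two forming and breaking bonds in the imaginary mode.

Next, the two bonds across the ring. The optimised structure has C6-C1 measuring 2.17 Å at the transition state, and the finished bond comes to C6-C1 measuring 1.55 Å at the product end of the path. The blind forecast of 2.15 Å for C6-C1 at the transition state proved 0.02 Å too short, which counts as a hit. The old bond starts from C7-C4 measuring 1.54 Å at the reactant end of the path and reaches C7-C4 measuring 2.14 Å at the transition state. The forecast of 2.35 Å for C7-C4 proved 0.21 Å too long. C6-C1 at the transition state, 2.17 Å, and C7-C4, 2.14 Å, are about the same.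

Bond orders are Wiberg bond orders in the IAO basis and charges are IAO charges, at B3LYP-D3(BJ)/def2-SVP. The two carbons that meet show C6 with a charge of -0.27 e at the reactant end of the path and C1 with a charge of -0.36 e. The saddle point has C6 with a charge of -0.25 e at the transition state and C1 with a charge of -0.31 e. The three carbons C7, C5 and C6 there have C5-C7 with a bond order of 1.40 and C6-C5 with a bond order of 1.47. The three carbons C4, C3 and C1 have C4-C3 with a bond order of 1.42 and C3-C1 with a bond order of 1.42. Across the gaps the ring has C6-C1 with a bond order of 0.42 and C7-C4 with a bond order of 0.42.

How far have the two bonds come? C6-C1 has covered 43% of the way to its product bond order, and C7-C4 has covered 57% of the way to its product bond order. On average the two forming and breaking bonds stand at 50% of their change in bond order. The blind forecast that the transition state would be central holds: the transition state is central.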